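Question: for the step `[H]/N=[C:4](/[CH:8]=[C:1](/N)O)[CH3:2]>>N=[C:4]=[CH:8][C:1](N)(O)[CH3:2]`, what would be forecast from the structures alone for the barrier, for the two changing carbon-carbon distances and for the position of the transition state, and what does the calculation give?

The forecaster could see the drawn reactant `[H]/N=[C:4]([CH3:2])/[CH:8]=[C:1](/N)O`, the drawn product `[CH3:2][C:1](N)(O)[CH:8]=[C:4]=N`, the list of bonds that change, and the level and the medium of the calculation. It could see no energy, no distance and no bond order. The structures themselves say this. In the reactant the methyl carbon C2 is bonded to C4, the carbon that carries the imine nitrogen. C4 is bonded to C8, and C8 is double-bonded to C1, which carries an amino and a hydroxy group. In the product C2 sits on C1. So C2-C1 forms and C2-C4 breaks. C4-C8 rises to a double bond, and C1-C8 drops to a single bond. The reacting atoms C2, C4, C8 and C1 make up a ring of four atoms at the transition state.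

The forecaster reasoned that a migrating methyl group has neither a lone pair nor a pi bond to help it bridge two carbons. It reasoned that the short three-carbon frame would allow only poor orbital overlap, with C2 bonded weakly to both C4 and C1. The heteroatom groups on C1 and C4 might soften the breaking bond somewhat, but the forecaster thought that they could not bring the barrier down substantially. A high barrier was therefore expected. The forecaster argued that the step should cost some energy overall, so that the transition state should be late. It therefore expected the new bond to C1 to be the shorter of the two contacts of the methyl carbon, with both distances in the range that it thought typical of a bridging methyl group.

Now the calculation, geometry before energies. The saddle point shows 2.27 Å for C2-C1 and 2.13 Å for C2-C4 at the transition state. A word on terms: by bond order is meant the Wiberg bond order in the IAO basis, by charge the IAO charge, at B3LYP-D3(BJ)/def2-SVP on the data set's geometries. The methyl carbon has a bond order of 0.32 for C2-C1 at the transition state and a bond order of 0.39 for C2-C4. In the frame the calculation gives a bond order of 1.54 for C4-C8 and a bond order of 1.07 for C1-C8. On how far each contact of the methyl carbon has changed: C2-C1 has made 32% of its change in bond order, and C2-C4 has made 62% of its change in bond order. As for the pair: on average the two forming and breaking bonds stand at 47% of their change in bond order. The charges put C2 with a charge of -0.60 e, beside C4 with a charge of 0.23 e and C1 with a charge of 0.43 e.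

For the energies a convention is needed: unless something else is named, an energy here is an electronic energy at B3LYP-D3/TZVP in the gas phase, and a barrier is counted from the reactant as the data set optimised it on its own. The RGD1 data set gives the energies, at B3LYP-D3/TZVP; ours, on the set's geometries, are the bond orders and charges, at B3LYP-D3(BJ)/def2-SVP; the set assigned the saddle point to this reaction with a trained classifier, and it reports no path followed from it at a DFT level. For the forward direction the calculation gives a barrier in electronic energy at B3LYP-D3/TZVP in the gas phase (above the reactant as the data set optimised it on its own) that comes to 75.9 kcal/mol. Between the two sides it gives a reaction energy of 15.4 kcal/mol in electronic energy at B3LYP-D3/TZVP in the gas phase (between the molecules of the two sides, each as the data set optimised it on its own). For the back reaction it gives a reverse barrier in electronic energy at B3LYP-D3/TZVP in the gas phase (above the product as the data set optimised it on its own) that comes to 60.6 kcal/mol.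

The verdicts follow, item by item. On the barrier: the blind forecast of 62.0 kcal/mol for the barrier in electronic energy at B3LYP-D3/TZVP in the gas phase (above the reactant as the data set optimised it on its own) was 13.9 kcal/mol too low. On the forming bond: the blind forecast of 2.05 Å for C2-C1 at the transition state was 0.22 Å too short. On the breaking bond: the forecast of 2.15 Å for C2-C4 was 0.02 Å too long, which counts as a hit. On the position of the transition state: the blind forecast that the transition state would be late does not hold: the transition state is central.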